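The two reactants `C[C:5](C)=[N:1][CH:8](C)[N:2](C)C` and `C[C:5](C)=[N:1][CH2:8][N:2](C)C` share one skeleton. An imine carbon C5 with two methyl groups is doubly bonded to N1, N1 is singly bonded to C8, and C8 carries the dimethylamino nitrogen N2. The one position that varies is C8, which bears a methyl group and a hydrogen in the methyl member and two hydrogens in the hydrogen member. The labelled reaction of the methyl member is `C[C:5](C)=[N:1][CH:8](C)[N:2](C)C>>C[C:5](C)(/[N:1]=[CH:8]/C)[N:2](C)C`, that of the hydrogen member `C[C:5](C)=[N:1][CH2:8][N:2](C)C>>C[C:5](C)([N:1]=[CH2:8])[N:2](C)C`. Between reactant and product N2-C5 forms and C8-N2 breaks, C5-N1 drops to a single bond and C8-N1 rises to a double bond. The reacting atoms C5, N1, C8 and N2 make up a ring of four atoms at the saddle point. The varied group thus sits directly on an atom that gives up a bond.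

The forecaster pictured a polar transition state in which C8 would carry positive character and N2 negative character. It reasoned that a methyl group on C8 should donate electron density and so stabilise that carbon. The forecaster thought that the methyl reactant would also be relieved as C8 flattens, and that any penalty from the tight ring should be slight. The methyl member was therefore expected to have the lower barrier, and the forecaster judged that the gap should stay small because the charge separation would be only partial.

On the convention of the energies: energies are given in electronic energy at B3LYP-D3/TZVP in the gas phase, unless something else is named, and a barrier is counted from the reactant as the data set optimised it on its own. The energies are the RGD1 data set's own, at B3LYP-D3/TZVP; the set assigned each saddle point to its reaction with a trained classifier and reports no path followed from any of them at a DFT level; bond orders and charges are ours, at B3LYP-D3(BJ)/def2-SVP on the data set's geometries. For the effect of the methyl group the calculation gives that the barrier in electronic energy at B3LYP-D3/TZVP in the gas phase (above the reactant as the data set optimised it on its own) of the methyl member lies 5.0 kcal/mol below that of the hydrogen member. On which member stands where: the blind forecast that the methyl member would have the lower barrier holds: the barrier in electronic energy at B3LYP-D3/TZVP in the gas phase (above the reactant as the data set optimised it on its own) for the hydrogen member, 57.7 kcal/mol, is higher than that for the methyl member, 52.7 kcal/mol. On the size of the gap: the blind forecast of 2.0 kcal/mol for the gap by which the methyl member would lie below the other, both barriers taken in electronic energy at B3LYP-D3/TZVP in the gas phase (above the reactant as the data set optimised it on its own), came out 3.0 kcal/mol too small.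

The transition states are described by bond orders: bond orders are Wiberg bond orders in the IAO basis, at B3LYP-D3(BJ)/def2-SVP on the data set's geometries. The bond attached to the varied carbon is C8-N2, and the calculation finds that the share of its change in bond order that C8-N2 has made at the transition state of the methyl member, 29%, is smaller than that at the transition state of the hydrogen member, 35%. Within the methyl member, at the transition state of the methyl member, C8-N2 is less advanced than N2-C5. Within the hydrogen member, N2-C5 is further along than C8-N2 at the transition state of the hydrogen member. For the remaining measures of the two bonds, the two members are about the same in the mean share of their change in bond order that the two forming and breaking bonds have made and the share of its change in bond order that N2-C5 has made, all at the transition state. As to how evenly the bonds change, the synchronicity at the transition state of the methyl member, 0.55, is smaller than that at the transition state of the hydrogen member, 0.61. On the position of the saddle point, the transition state is central in both members. For the product side the calculation gives that the reaction energy in electronic energy at B3LYP-D3/TZVP in the gas phase (between the molecules of the two sides, each as the data set optimised it on its own) for the hydrogen member, 7.7 kcal/mol, is higher than that for the methyl member, 2.4 kcal/mol.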